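`C[CH:8](C)[C:6](C)(C)[Se@:2](C)=[O:4]`

Notes on this step, for my own later use. The bonds to account for: H8-O4 has to form, H8-C8 has to break, C6-Se2 has to break. The step as drawn is `C[CH:8](C)[C:6](C)(C)[Se@:2](C)=[O:4]>>C[C:8](C)=[C:6](C)C.C[Se:2][OH:4]`. As drawn, from left to right, this step is a selenoxide syn elimination.

Reading the left side atom by atom: Se2 carries a methyl group, is joined to O4 by a drawn double bond, and is bonded to C6. C6 carries two methyl groups and is bonded to C8. C8 carries two methyl groups and H8. Following the drawn bonds from H8 gives the chain H8, C8, C6, Se2, O4, and the new H8-O4 bond links its two ends.

On the right side, C6 and C8 make up the alkene `C[C:8](C)=[C:6](C)C`, each still with its two methyl groups, and C8-C6 rises to a double bond. Se2 leaves in `C[Se:2][OH:4]`, with its methyl group and O4 still on it, Se2-O4 drops to a single bond, and the former H8 now sits on O4. H8 moves from C8 to O4 in the same step, and Se2 parts from C6.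

Two matters stay open for now: the place of the transition state, and how the two bonds at H8 relate to each other along the path.

What follows is electronic energy at B3LYP-D3(BJ)/def2-SVP in the gas phase wherever nothing else is named, with each barrier counted from the minimum at the reactant end of the path. Bond orders are Wiberg bond orders in the IAO basis.

The atoms to watch are H8, O4, C8, C6 and Se2. At 1% of the stretch of the path in which the bonds change the electronic energy at B3LYP-D3(BJ)/def2-SVP in the gas phase is 4.0 kcal/mol above the minimum at the reactant end of the path, with H8-O4 at 1.91 Å (bond order 0.07), H8-C8 at 1.11 Å (0.86), C6-Se2 at 2.16 Å (0.73).

Where on the path does the transition state stand? The transition state lies at 60% of the stretch of the path in which the bonds change. For the climb to it, the calculation gives a barrier of 14.5 kcal/mol in electronic energy above the minimum at the reactant end of the path at B3LYP-D3(BJ)/def2-SVP in the gas phase. Beside that figure stands a barrier of 23.5 kcal/mol in electronic energy above the minimum at the reactant end of the path at ωB97M-V/def2-TZVP//B3LYP-D3(BJ)/def2-SVP in the gas phase.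

How far have the bond changes come at that saddle point? Judged by how far the bond changes have come at the transition state, 44% on average (under 40% early, over 60% late), the transition state is central; the per cent of the stretch says where it lies on the way, which is another measure.

Do H8-C8 and H8-O4 change together or one after the other? Along the path H8-C8 and H8-O4 change together.

Does either of those two have the edge at the transition state? At the transition state, H8-C8 and H8-O4 are about equally far along.

Bond by bond, H8-O4 reaches half of its change at 62% of the stretch of the path in which the bonds change, H8-C8 reaches half of its change at 62% of that stretch, and C6-Se2 reaches half of its change at 60% of that stretch.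

Then the bonds to read again are H8-O4, H8-C8 and C6-Se2. At 76% of the stretch of the path in which the bonds change the electronic energy at B3LYP-D3(BJ)/def2-SVP in the gas phase is 5.2 kcal/mol above the minimum at the reactant end of the path, with H8-O4 at 1.01 Å (bond order 0.73), H8-C8 at 1.69 Å (0.14), C6-Se2 at 2.65 Å (0.16).

The point at 76% of that stretch is not the path's end: its energy stands 18.0 kcal/mol above the minimum at the product end of the path. The step has a reaction energy in electronic energy between the minima at the two ends of the path at B3LYP-D3(BJ)/def2-SVP in the gas phase that comes to -12.8 kcal/mol.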